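`C[C:4](C)(c1ccco1)[C:5](=[O:7])[N-:3][Br:1]`

How do I read this step, bond by bond?

Start with the three bonds that are drawn as changing, C4-N3, C4-C5 and N3-Br1, and keep the labelled reaction in front of you: `C[C:4](C)(c1ccco1)[C:5](=[O:7])[N-:3][Br:1]>>C[C:4](C)(c1ccco1)[N:3]=[C:5]=[O:7].[Br-:1]`. As drawn, from left to right, this step is a Hofmann rearrangement of an N-haloamide anion to an isocyanate and a halide ion.

Now read the left side atom by atom. C4 is a carbon with four neighbours: two methyl groups, a five-membered furan ring attached through one of its carbons, and C5. C5 is the carbonyl carbon, double-bonded to O7 and single-bonded to N3. N3 bears the formal negative charge and holds Br1. So the nitrogen has two neighbours, C5 and Br1, and C4 has no bond to it.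

On the right side, the same atoms stand differently. C4 keeps its two methyl groups and its ring, and its fourth neighbour is now N3. C4-N3 forms and C4-C5 breaks, so the carbon group has moved from C5 to N3. N3-Br1 breaks, and Br1 is a free bromide ion, `[Br-]`, beside the organic product `C[C:4](C)([N:3]=[C:5]=[O:7])c1ccco1`. C5-N3 rises to a double bond, and C5 now stands between N3 and O7 with two double bonds. The negative charge drawn on N3 goes with the bromide ion.

That is what the drawing can tell us. The rest comes from the calculation. Unless something else is named, barriers are counted from the minimum at the reactant end of the path and given in electronic energy, in a conductor-like polarizable continuum model of water, at B3LYP-D3(BJ)/ma-def2-SVP (with p functions on hydrogen); the geometries were optimised in that medium too. The charges are IAO charges and the bond orders are of Wiberg's kind, in the IAO basis. The path has a single stage.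

Start the walk with the distances from C4 to N3 and C5, and from N3 to Br1. 2% into the stretch of the path in which the bonds change, the electronic energy at B3LYP-D3(BJ)/ma-def2-SVP (with p functions on hydrogen) in a conductor-like polarizable continuum model of water stands at 4.4 kcal/mol above the minimum at the reactant end of the path; C4-N3 is 2.43 Å long (bond order 0.03), C4-C5 is 1.64 Å long (0.81), N3-Br1 is 2.13 Å long (0.82).

Where on this path does the transition state lie? The transition state lies at 30% of the stretch of the path in which the bonds change. How high does the energy stand there? The climb comes out as an 11.6 kcal/mol barrier in electronic energy above the minimum at the reactant end of the path at B3LYP-D3(BJ)/ma-def2-SVP (with p functions on hydrogen) in a conductor-like polarizable continuum model of water. Beside that number stands a 19.6 kcal/mol barrier in electronic energy above the minimum at the reactant end of the path at ωB97M-V/def2-TZVP//B3LYP-D3(BJ)/ma-def2-SVP (with p functions on hydrogen) in a conductor-like polarizable continuum model of water.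

How far have the bonds come at that point, taken over all of them? Judged by how far the bond changes have come at the transition state, 39% on average (under 40% early, over 60% late), the transition state is early; the per cent of the stretch says where it lies on the way, which is another measure. Which has come further there, the breaking C4-C5 or the forming C4-N3? At the transition state, C4-C5 is further along than C4-N3. And N3-Br1 against C4-N3? N3-Br1 is further along than C4-N3 at the transition state. Do these bonds change together or one after the other along the path? Along the path C4-C5 changes before C4-N3, and along the path C4-N3 lags behind N3-Br1.

Next look at N3, the atom that trades Br1 for C4. 49% into the stretch of the path in which the bonds change, the electronic energy at B3LYP-D3(BJ)/ma-def2-SVP (with p functions on hydrogen) in a conductor-like polarizable continuum model of water stands at 3.5 kcal/mol above the minimum at the reactant end of the path; C4-N3 is 2.25 Å long (bond order 0.27), C4-C5 is 2.17 Å long (0.18), N3-Br1 is 2.68 Å long (0.08). The point at 49% of that stretch is not the path's end: its energy stands 49.2 kcal/mol above the minimum at the product end of the path. For the whole step the calculation gives a -45.7 kcal/mol reaction energy in electronic energy between the minima at the two ends of the path at B3LYP-D3(BJ)/ma-def2-SVP (with p functions on hydrogen) in a conductor-like polarizable continuum model of water.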